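Two groups frame the reacting atoms of the nitrone `CC(=O)/[CH:5]=[N+:8](/C)[O-:6]`: C5 bears an acetyl group and a hydrogen, and N8 bears a methyl group beside O6, the formally negative oxygen. In the alkene `C[C:1](CC#N)=[CH2:7]` the two ends differ: C1 carries a methyl group and a cyanomethyl group, while C7 is a bare methylene end. Two orientations are open. In one, C5-C7 and O6-C1 form, as in `CC(=O)/[CH:5]=[N+:8](/C)[O-:6].C[C:1](CC#N)=[CH2:7]>>CC(=O)[C@H:5]1[N:8](C)[O:6][C@@:1](C)(CC#N)[CH2:7]1`, and the substituted carbon C1 ends up bonded to oxygen. In the other, C5-C1 and O6-C7 form, as in `CC(=O)/[CH:5]=[N+:8](/C)[O-:6].C[C:1](CC#N)=[CH2:7]>>CC(=O)[C@@H:5]1[N:8](C)[O:6][CH2:7][C@@:1]1(C)CC#N`, and C1 ends up bonded to C5. Either way a ring of five atoms closes, made up of C5, N8, O6, C1 and C7. Each orientation has an endo and an exo path, with the methyl group on C1 pointing to the side of N8 in the endo case and away from it in the exo case. The four paths go by the names exo substituted carbon at oxygen, endo substituted carbon at oxygen, exo substituted carbon at carbon and endo substituted carbon at carbon.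

The forecaster reasoned that the acetyl group would make the nitrone electron-poor, with the largest lobe of its empty orbital on C5. It reasoned that the methyl and cyanomethyl groups would push the filled orbital of the alkene out toward C7. C5-C7 should then be the natural contact, with O6 closing onto C1. The forecaster argued that a bond from C5 to C1 would join two substituted centres, and that a carbon-oxygen bond at C1 would cost little. The forecaster expected that both paths with the substituted carbon at oxygen would have lower barriers than both paths with it at carbon. Within each orientation the forecaster judged that the exo path would lie below the endo path, on the mistaken premise that in the endo approach the substituents on C1 would lean over the nitrone; only the methyl group does so there, and in the exo approach the cyanomethyl group takes its place. The forecaster expected that the endo substituted carbon at carbon path would have the highest barrier of the four.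

Here the level is ωB97M-V/def2-TZVP//B3LYP-D3(BJ)/def2-SVP in the gas phase, energies are told in electronic energy and a barrier is measured from the separated molecules, save where something else is named. For the four barriers, the blind forecast that the barriers would rise in the order the exo substituted carbon at oxygen path, the endo substituted carbon at oxygen path, the exo substituted carbon at carbon path and the endo substituted carbon at carbon path holds as far as the calculation tells them apart: in rising order of the barrier in electronic energy above the separated molecules at ωB97M-V/def2-TZVP//B3LYP-D3(BJ)/def2-SVP in the gas phase: the exo substituted carbon at oxygen path, 11.5 kcal/mol; the endo substituted carbon at oxygen path, 13.4 kcal/mol; the exo substituted carbon at carbon path, 16.7 kcal/mol, and the endo substituted carbon at carbon path, 17.0 kcal/mol, about the same.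

The saddle points come next. At the transition state the reacting atoms form a ring of five atoms on all four paths, and each of the four is s-trans at the acetyl carbonyl. The bond orders are of Wiberg's kind, in the IAO basis, at B3LYP-D3(BJ)/def2-SVP. On the oxygen side of the fork the optimised structures have 2.17 Å for C5-C7 and 2.16 Å for O6-C1 at the transition state of the endo substituted carbon at oxygen path, and 2.12 Å for C5-C7 and 2.15 Å for O6-C1 at the transition state of the exo substituted carbon at oxygen path. Taking the endo structure bond by bond, C5-C7 has covered 39% of the way to its product bond order at the transition state of the endo substituted carbon at oxygen path, and O6-C1 has covered 33% of the way to its product bond order. In the exo structure, C5-C7 has covered 43% of the way to its product bond order at the transition state of the exo substituted carbon at oxygen path, and O6-C1 has covered 34% of the way to its product bond order. As for position along the path, the transition state of the endo substituted carbon at oxygen path is early, and the transition state of the exo substituted carbon at oxygen path is early.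

The carbon side of the fork forms a different pair of bonds, and its saddle points show 2.24 Å for C5-C1 and 1.94 Å for O6-C7 at the transition state of the exo substituted carbon at carbon path, and 2.23 Å for C5-C1 and 1.99 Å for O6-C7 at the transition state of the endo substituted carbon at carbon path. In the exo structure, C5-C1 has covered 40% of the way to its product bond order at the transition state of the exo substituted carbon at carbon path, and O6-C7 has covered 49% of the way to its product bond order. The endo structure has its own figures: C5-C1 has covered 39% of the way to its product bond order at the transition state of the endo substituted carbon at carbon path, and O6-C7 has covered 45% of the way to its product bond order. Here the transition state of the exo substituted carbon at carbon path is central, and the transition state of the endo substituted carbon at carbon path is central.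

Within the oxygen pair, the exo substituted carbon at oxygen path is favoured over the endo substituted carbon at oxygen path, of the paths computed, and the barrier in electronic energy above the separated molecules at ωB97M-V/def2-TZVP//B3LYP-D3(BJ)/def2-SVP in the gas phase of the exo substituted carbon at oxygen path lies 1.9 kcal/mol below that of the endo substituted carbon at oxygen path. Between the two exo paths of the fork, the barrier in electronic energy above the separated molecules at ωB97M-V/def2-TZVP//B3LYP-D3(BJ)/def2-SVP in the gas phase of the exo substituted carbon at oxygen path lies 5.2 kcal/mol below that of the exo substituted carbon at carbon path. The four barriers span a range of 5.5 kcal/mol between the lowest and the highest value of the barrier in electronic energy above the separated molecules at ωB97M-V/def2-TZVP//B3LYP-D3(BJ)/def2-SVP in the gas phase in the series.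

Across the four ring products, in rising order of the reaction energy in electronic energy between the separate, relaxed molecules of the two sides at ωB97M-V/def2-TZVP//B3LYP-D3(BJ)/def2-SVP in the gas phase: the endo substituted carbon at oxygen path, -36.1 kcal/mol, and the exo substituted carbon at oxygen path, -35.8 kcal/mol, about the same; the exo substituted carbon at carbon path, -31.2 kcal/mol, and the endo substituted carbon at carbon path, -30.7 kcal/mol, about the same. Does the reaction energy go along with the barrier here?

Among the four paths, in every pair that differs in both, the lower barrier in electronic energy above the separated molecules at ωB97M-V/def2-TZVP//B3LYP-D3(BJ)/def2-SVP in the gas phase goes with the lower reaction energy between the separate, relaxed molecules of the two sides; in one further pair the barrier differs though the reaction energy does not.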